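Notes on this one, drawing first: `Fc1cccc(/[CH:5]=[CH:9]/[CH2:8][B:4](Cl)Cl)c1>>Fc1cccc([C@H:5]([CH:9]=[CH2:8])[B:4](Cl)Cl)c1`. Start at the boron. B4 carries two chlorines and one carbon, the methylene carbon C8: the reactant is a dichloroborane. Next along the chain, C8 is joined to C9, and C9 is double-bonded to C5, with the double bond drawn (E). C9 has a hydrogen and no other group. C5 has a hydrogen and a phenyl ring, and that ring has a fluorine meta to the carbon attached to C5. The chain is three carbons long, with boron on one end and the ring on the other. Now the change: the boron moves from one end of that chain to the other. B4-C8 breaks and B4-C5 forms in the same step. Along the chain, C8-C9 rises to a double bond and C9-C5 drops to a single bond. The product is again a dichloroborane, now with B4 on C5; C5 bears boron, hydrogen, the ring and a new vinyl group, and C8 is the methylene end of that vinyl group. C5 is drawn with one configuration, a stereocentre that the reactant lacks.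

The numbers of 32 reactions of our own computing, each, as drawn, a 1,3-borotropic shift of an allylboron compound, stand together on a card (a summary in numbers, counted over reactions of one class) of this reaction's class; all of them start from an allyldichloroborane with an (E) group on the far end carbon of the allyl part. A barrier counts from the minimum at the reactant end of the path; all energies are electronic, at ωB97M-V/def2-TZVP//B3LYP-D3(BJ)/def2-SVP in the gas phase. From 21.0 kcal/mol to 25.6 kcal/mol run the middle eight tenths of the card's barriers; the median of all is 22.5 kcal/mol. The card checks itself: one member is left out and estimated by the median of the rest, and so each in turn; the mean miss is 1.3 kcal/mol, and for 84% of the members the estimate comes within two kcal/mol. For this reaction the estimate, the median of the other members, is 22.5 kcal/mol. Computed for this reaction itself, the barrier is 22.6 kcal/mol. Held against the range that eight in ten of the card's barriers fill, this barrier lies inside it. By 0.1 kcal/mol the estimate is too low: a miss smaller than the card's mean error, 1.3 kcal/mol. At the saddle point, the card has B4-C5 between 1.73 Å and 1.77 Å in eight of ten reactions and estimates 1.75 Å; calculated: 1.76 Å; the card has B4-C8 between 1.85 Å and 1.92 Å in eight of ten reactions and estimates 1.89 Å; calculated: 1.90 Å.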